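`O=[C:1]=[CH:2]Cl.C[Si](C)(C)OC[CH:3]=[O:5]>>C[Si](C)(C)OC[C@H:3]1[C@@H:2](Cl)[C:1](=O)[O:5]1`

`O=[C:1]=[CH:2]Br.C[Si](C)(C)OC[CH:3]=[O:5]>>C[Si](C)(C)OC[C@H:3]1[C@@H:2](Br)[C:1](=O)[O:5]1`

One class holds both reactions shown: taken from left to right as drawn, either one is a [2+2] cycloaddition of a ketene with a carbonyl compound to a beta-lactone.

Both members start from the same aldehyde on the left-hand side. C3 is its carbonyl carbon, O5 its carbonyl oxygen, and C3 also bears a trimethylsilyloxymethyl group. Beside the aldehyde stands a ketene: C1 is the central carbon, double-bonded to its own oxygen and to C2, and C2 carries one hydrogen and one halogen atom. The right-hand side of each member is a single molecule, a four-membered ring made of C1, C2, C3 and O5, with a carbonyl oxygen on C1 outside the ring. The bond changes are the same for both members. The right-hand side has two bonds that the left-hand side lacks: C2-C3 and C1-O5. What is gone is one of the two bonds in each of two double bonds: C2-C1 drops to a single bond, and C3-O5 drops to a single bond. The one group that is changed is that halogen atom: chlorine in the chloro member, bromine in the bromo member. On the left-hand side it sits directly on C2, an atom whose bonds change. On the right-hand side it is on C2 again, now a ring atom bonded to C1 and C3.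

The four numbers rest on the structures optimised at B3LYP-D3(BJ)/def2-SVP, on which the harmonic frequencies are computed at the same level; either member's reaction energy is a difference between the separate, relaxed molecules of the two sides: right-hand side less left-hand side; only the kind of energy changes; level and medium stay B3LYP-D3(BJ)/def2-SVP and the gas phase; a difference of 1.0 kcal/mol or less is too close to call; above that, the lower reaction energy is the more negative or less positive one; a molecule's zero-point-corrected energy takes in, beside the electronic energy, the energy that its harmonic vibrations keep at absolute zero.

The chloro member's reaction energy in electronic energy amounts to -40.5 kcal/mol, the bromo member's to -38.2 kcal/mol; the chloro member's reaction energy is the lower of the two, by 2.3 kcal/mol.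

The chloro member has a reaction energy of -35.4 kcal/mol in the zero-point-corrected energy, the bromo member one of -33.4 kcal/mol; the chloro member's reaction energy is the lower of the two, by 2.0 kcal/mol.

Run the bromo member's reaction forwards and the chloro member's backwards, on paper: the energy of that exchange is the bromo member's reaction energy less the chloro member's.

As the kind of energy changes, the chloro member's reaction energy shifts by +5.1 kcal/mol, the bromo member's by +4.8 kcal/mol; the difference between the two changes by 0.3 kcal/mol, from +2.3 kcal/mol to +2.0 kcal/mol.

For 461 pairs from 357 reactions of the class, by size, reaction energies shift by 4.8 kcal/mol in the median and differences change by 0.2 kcal/mol; eight in ten differences change by no more than 0.4 kcal/mol; ranking is possible in electronic energy for 393 pairs: in the zero-point-corrected energy the ranking comes out the same in 388, opposite in none, too close to call in 5; this pair is part of that count.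

For a pair of the class that was not counted, the difference in the zero-point-corrected energy can be put equal to the one in electronic energy, a rule that is off by 0.4 kcal/mol or less eight times out of ten; the ranking is kept in 388 of 393 ranked pairs; the 0.2 kcal/mol of a difference compares with 4.8 kcal/mol for a reaction energy on its own: at least double; what is measured is the change of the kind of energy, not the error of the harmonic treatment.

Carried over unchanged, this pair's difference would be off by 0.3 kcal/mol, within the 0.4 kcal/mol allowed; the ranking is the same both times: the chloro member lies lower in electronic energy and in the zero-point-corrected energy.

How often such an estimate holds was counted on some computed cases of the class; for further cases it may hold less often.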